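`C/[C:7]([CH3:8])=[O+:3]/[O-:5]`

H8-O5 has to be made and H8-C8 has to be broken in `C/[C:7]([CH3:8])=[O+:3]/[O-:5]>>C[C:7](=[CH2:8])[O:3][OH:5]`. The step drawn here, read from left to right, is a 1,4-shift of a hydrogen from the syn alkyl group of a carbonyl oxide to its end oxygen. The reactant `C[C:7]([CH3:8])=[O+:3][O-:5]` is acetone oxide. Its central carbon, C7, carries two methyl groups and a double bond to O3, and O3 is joined to O5 by a single bond. As drawn, O3 bears a formal positive charge and O5, the end oxygen, a formal negative charge. The methyl group that holds C8 is the syn alkyl group of the step, and H8 is one of its three hydrogens. The other methyl group stands unlabelled on C7 and keeps its three hydrogens on both sides of the reaction. Beside C7, the atom C8 bears hydrogens alone. O3 and O5 carry no substituent of their own in the reactant, so the reacting atoms form an open chain of four heavy atoms: C8, C7, O3 and O5, with H8 on its carbon end.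

H8 then passes from the carbon end of this chain to its oxygen end. The product `[CH2:8]=[C:7](C)[O:3][OH:5]` is a hydroperoxide, in which O5 carries the former H8 as the hydrogen of a hydroperoxy group. H8-O5 forms and H8-C8 breaks in the same step. As drawn, C8-C7 rises to a double bond and C7-O3 drops to a single bond, so the double bond of the reactant has moved from the carbon-oxygen position to the carbon-carbon position. C8 is left as a methylene end with two hydrogens. C7 now bears this methylene end, the unlabelled methyl group and O3. The oxygen-oxygen bond is drawn single on both sides, and the formal charges on O3 and O5 are gone from the product. The heavy atoms keep their connections: C8, C7, O3 and O5 stay linked in that sequence, and the unlabelled methyl group stays on C7. One reactant molecule gives one product molecule, and all atoms of the reactant stay in it.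

Counted from the minimum at the reactant end of the path, the energies are electronic, at B3LYP-D3(BJ)/def2-SVP in the gas phase; how far a bond has come is measured by the share made of its change in Wiberg bond order from end to end of the path. 16.2 kcal/mol is the barrier, -14.9 kcal/mol the reaction energy. The saddle point in numbers: H8-O5 1.36 Å (bond order 0.37) and H8-C8 1.34 Å (bond order 0.51). 43%: so far, on the mean, the two forming and breaking bonds have come at the saddle point; over 54 steps of the class, computed alike, the median is 44%, and the middle eight tenths run from 42% to 48%: this step lies at the lower edge of that span, within a point of its end. These steps split at their median reaction energy, -17.3 kcal/mol: the more downhill half has its saddle points at a median of 43%, the other half at 46%: 3 points apart, the more downhill half the less far along, but step by step the tie is weak (a correlation of +0.27 between reaction energy and progress; under +0.50): in this class the two halves do not part clearly; this step is of the less downhill half. Beside two other classes computed alike, from the most downhill on, each with its median reaction energy and the median of how far the bonds have come at its saddle points: 158 steps of the kind a 1,3-dipolar cycloaddition of a nitrile oxide to an alkyne: -76.0 kcal/mol, 18%; this step's own class, 54 steps: -17.3 kcal/mol, 44%; 162 steps of the kind a 1,3-shift of a silyl group from nitrogen to oxygen: +4.6 kcal/mol, 52%. Within 4 points of the median of this step's class: there lie eight of ten or more of its steps, and so much a next step of the class has to allow for.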